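`N#Cc1cccc([C:9]2=[CH:7][CH2:4]O[CH2:1]2)c1`

Bonds to make and break, by label: H4-H1 to make, H4-C4 and C1-H1 to break, all in this reaction: `N#Cc1cccc([C:9]2=[CH:7][CH2:4]O[CH2:1]2)c1>>N#Cc1cccc(-[c:9]2[cH:7][cH:4]o[cH:1]2)c1.[H][H]`. The step drawn here, read from left to right, is a loss of dihydrogen from a five-membered ring (a 1,4-elimination across the ring).

Start with the reactant. It has a five-membered ring of C9, C7, C4, the ring oxygen and C1, with one carbon-carbon double bond in it, C7-C9 as drawn. The oxygen is bonded to C4 and to C1, so both of these carbons are ring methylene carbons next to it, each holding two hydrogens. On C4 these are H4 and one unnamed hydrogen; on C1 they are H1 and one unnamed hydrogen. H4 and H1 start on different carbons, and those two carbons are linked through the oxygen on one side and through C7 and C9 on the other. C7 bears one hydrogen. C9 bears no hydrogen; its substituent is a benzene ring, and that benzene ring carries a cyano group meta to the bond to C9. No bond of the benzene ring or of the cyano group changes.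

Now the changes. H4-C4 breaks, C1-H1 breaks, and H4-H1 forms, as a free dihydrogen molecule. Inside the ring, C4-C7 rises to a double bond, C9-C1 rises to a double bond, and C7-C9 drops to a single bond. What is new in the other product is the furan ring, where C1 and C4 now bear one hydrogen each and C9 still bears the cyanophenyl group.

Counted from the reactant at its lowest located minimum; in this class one molecule passes through the saddle point; all at B3LYP-D3(BJ)/def2-SVP in the gas phase, the geometries and harmonic frequencies too. The energy that vibrations keep at absolute zero, the zero-point energy, differs between starting point and saddle point: that difference is added. In electronic energy 51.3 kcal/mol, with zero-point energy 46.8 kcal/mol: this reaction's correction comes to -4.5 kcal/mol. 159 reactions counted for the class: a median correction of -4.6 kcal/mol, four in five between -5.1 kcal/mol and -4.5 kcal/mol. Taking 4.6 kcal/mol off the electronic barrier of each of these reactions gave the one with zero-point energy to within 0.5 kcal/mol in at least four cases in five: the margin to keep. Here: 51.3 kcal/mol less 4.6 kcal/mol leaves 46.7 kcal/mol, against 46.8 kcal/mol computed: 0.1 kcal/mol apart, inside the margin.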